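Both members share one skeleton. In the methyl member, `C[C:1](=O)[C:6](N)(N)[C:4](N)=[O:2]`, the central carbon C6 bears two amino groups, an acyl group whose carbonyl carbon is C1, and a carbamoyl group whose carbon is C4 and whose oxygen is O2. In the amino member, `N[C:4](=[O:2])[C:6](N)(N)[C:1](N)=O`, everything is the same but for the group on C1, which is an amino group in place of the methyl group.

What has to happen? The acyl group moves from carbon to oxygen. C1-O2 forms and C6-C1 breaks, while C6-C4 rises to a double bond and C4-O2 drops to a single bond. The products are `C[C:1](=O)[O:2][C:4](N)=[C:6](N)N` and `N[C:1](=O)[O:2][C:4](N)=[C:6](N)N`. At the transition state the reacting atoms C6, C1, O2 and C4 form a ring of four atoms.

Where does the varied group sit? It stands directly on C1, the one atom that both takes up a new bond and gives up an old one.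

What would one expect from the structures alone? The forecaster reasoned that everything would depend on how readily C1 accepts the incoming oxygen. It thought that a methyl group would donate only weakly and would leave the carbonyl carbon open to attack. An amino group on C1 was expected to share its lone pair with the carbonyl group, and the forecaster argued that this would make C1 a poorer partner for O2. The forecaster also thought that this sharing would be complete in the reactant and would be partly given up as C1 leaves planarity on the way to the four-membered ring. The methyl member was therefore expected to have the lower barrier, and the gap to the amino member was expected to be a moderate one.

For every energy that comes now, unless something else is named, an energy here is an electronic energy at ωB97M-V/def2-TZVP on geometries from B3LYP-D3(BJ)/def2-SVP in the gas phase, and a barrier is counted from the minimum at the reactant end of the path. On the order of the two members, the blind forecast that the methyl member would have the lower barrier holds: the barrier in electronic energy above the minimum at the reactant end of the path at ωB97M-V/def2-TZVP//B3LYP-D3(BJ)/def2-SVP in the gas phase for the methyl member, 50.1 kcal/mol, is lower than that for the amino member, 67.8 kcal/mol. In the calculation the barrier in electronic energy above the minimum at the reactant end of the path at ωB97M-V/def2-TZVP//B3LYP-D3(BJ)/def2-SVP in the gas phase of the amino member lies 17.7 kcal/mol above that of the methyl member. The blind forecast of 4.0 kcal/mol for the gap by which the methyl member would lie below the other, both barriers taken in electronic energy above the minimum at the reactant end of the path at ωB97M-V/def2-TZVP//B3LYP-D3(BJ)/def2-SVP in the gas phase, came out 13.7 kcal/mol too small.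

How do the two transition states look side by side? For what is said on bonds, by bond order is meant the Wiberg bond order in the IAO basis, at B3LYP-D3(BJ)/def2-SVP. The optimised saddle points have this in common: the two members are about the same in the C1-O2 distance, the C6-C1 distance, the mean share of their change in bond order that the two forming and breaking bonds have made and the synchronicity, all at the transition state.

Where does each step end? Between the end points, the reaction energy in electronic energy between the minima at the two ends of the path at ωB97M-V/def2-TZVP//B3LYP-D3(BJ)/def2-SVP in the gas phase for the amino member, 28.8 kcal/mol, is higher than that for the methyl member, 22.1 kcal/mol.

What does the geometry's own level say of the barriers? There the methyl member has a 46.2 kcal/mol barrier in electronic energy above the minimum at the reactant end of the path at B3LYP-D3(BJ)/def2-SVP in the gas phase for the methyl member. The amino member comes to a 66.8 kcal/mol barrier in electronic energy above the minimum at the reactant end of the path at B3LYP-D3(BJ)/def2-SVP in the gas phase for the amino member.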